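The bonds to be made in `Cl[C:1]#[CH:8].C[B:4](Cl)[Cl:6]>>C[B:4](Cl)/[C:1](Cl)=[CH:8]\[Cl:6]` are C1-B4 and C8-Cl6, and the bond to be broken is B4-Cl6. The step drawn here, read from left to right, is a haloboration of an alkyne, boron and the halogen adding to one side over four centres. The alkyne is chloroethyne, `[CH:8]#[C:1]Cl`, whose triple bond C1-C8 joins C1, which bears a chlorine atom, to the terminal carbon C8, which bears a hydrogen atom. The boron partner is methylboron dichloride, `C[B:4](Cl)[Cl:6]`: the three-coordinate atom B4 carries a methyl group and two chlorine atoms, one of them Cl6. In the product, `C[B:4](Cl)/[C:1](Cl)=[CH:8]\[Cl:6]`, C1-C8 is a double bond with B4 and Cl6 drawn cis across it. C1 now bears boron and chlorine, C8 bears Cl6 and hydrogen, and B4 bears C1, the methyl group and one chlorine atom. On geometries from B3LYP-D3(BJ)/def2-SVP throughout: electronic energies in the gas phase, with barriers from the separated molecules. This step's barrier is 18.8 kcal/mol at B3LYP-D3(BJ)/def2-SVP and 22.1 kcal/mol at B3LYP-D3(BJ)/def2-TZVP: it moves by +3.3 kcal/mol. The moves of 87 steps computed alike in its class have the median +4.1 kcal/mol; the middle eight tenths reach from +2.8 kcal/mol to +5.2 kcal/mol: this step lies inside that span. Take what B3LYP-D3(BJ)/def2-SVP gives for the barrier of a next step computed alike, add the class's median, and the result estimates the B3LYP-D3(BJ)/def2-TZVP barrier within an allowance of 1.3 kcal/mol: in eight of ten cases or more a counted step stayed within the allowance. For this step the sum of 18.8 kcal/mol and the median is 22.9 kcal/mol; the barrier at B3LYP-D3(BJ)/def2-TZVP is 22.1 kcal/mol, 0.8 kcal/mol away, within the allowance; without the median the distance is 3.3 kcal/mol. The 87 steps counted include this step.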